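A forecaster working blind has the drawing and nothing else: no energy, no distance, no bond order. The drawing is the whole starting point here, so it deserves a careful reading: `COC(=O)[C:8](/[CH:3]=[CH:7]\[CH:2]=[CH2:5])=[O:4]>>COC(=O)[C:8]1=[CH:3][CH:7]=[CH:2][CH2:5][O:4]1`. The chain runs from the carbonyl oxygen O4 through C8, C3, C7 and C2 to the methylene end C5, and the ester group stands on C8. C5-O4 forms. C8-O4, C7-C3 and C5-C2 each drop to a single bond, while C3-C8 and C2-C7 each rise to a double bond. The product holds a six-membered ring with one oxygen in it.

The step drawn here, read from left to right, is a 6 pi electrocyclic ring closure.

Three things have to be known: how high the climb is, how long the new bond is at the saddle point, and where on the path that point lies. None of them can be read off the drawing, so each began as an estimate. The forecaster reasoned that the carbonyl oxygen would be a good end for the new bond and that the new sigma bond would be strong against the pi bond it replaced. It reasoned that the ester group on C8 should make the closure somewhat easier by pulling electron density out of the ketone. The forecaster assumed that the lowest reactant minimum would be an extended conformer and that some conformational cost would be folded into the barrier. The forecaster concluded from this a single figure for the barrier. The forecaster judged that the forming distance should lie beyond the final single-bond value and still allow real orbital overlap. It reasoned that the bond would be only partly formed, that the pi shifts would be roughly halfway and that the reaction would be close to thermoneutral. The forecaster concluded that the transition state would be central.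

Now each claim needs its number, and each number needs its terms. What follows is electronic energy at ωB97M-V/def2-TZVP on geometries from B3LYP-D3(BJ)/def2-SVP in the gas phase wherever nothing else is named, with each barrier counted from the reactant at its lowest located minimum. What does the step deliver overall? The calculation sets it at a reaction energy in electronic energy between the separate, relaxed molecules of the two sides at ωB97M-V/def2-TZVP//B3LYP-D3(BJ)/def2-SVP in the gas phase that comes to -5.3 kcal/mol. At this level the closure is more downhill than the nearly thermoneutral reaction that the forecaster expected. And how high is the climb? Computed for this closure is a barrier in electronic energy above the reactant at its lowest located minimum at ωB97M-V/def2-TZVP//B3LYP-D3(BJ)/def2-SVP in the gas phase that comes to 20.9 kcal/mol. The blind forecast of 23.0 kcal/mol for the barrier in electronic energy above the reactant at its lowest located minimum at ωB97M-V/def2-TZVP//B3LYP-D3(BJ)/def2-SVP in the gas phase came out 2.1 kcal/mol too high.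

What kind of point stands at the top? The optimised structure carries a single imaginary frequency of 455i cm-1. The new bond is the next thing to check, and there the structure has C5-O4 measuring 1.99 Å at the transition state. The forecast of 2.05 Å for C5-O4 came out 0.06 Å too long, which counts as a hit. The finished ring then has C5-O4 measuring 1.43 Å at the product end of the path.

What of the other bonds? The bond orders are of Wiberg's kind, in the IAO basis and the charges are IAO charges, at B3LYP-D3(BJ)/def2-SVP. The new bond shows a bond order of 0.38 for C5-O4 at the transition state, and C5-O4 stands at 37% of its change in bond order. The three double bonds of the left-hand structure carry a bond order of 1.52 for C8-O4, a bond order of 1.43 for C5-C2 and a bond order of 1.41 for C7-C3. The two single bonds of the chain between them carry a bond order of 1.29 for C3-C8 and a bond order of 1.42 for C2-C7. What of the charges on the two atoms joining? C5 has a charge of -0.23 e on C5 at the reactant end of the path beside a charge of -0.11 e on C5 at the transition state. O4 has a charge of -0.38 e on O4 at the reactant end of the path beside a charge of -0.36 e on O4 at the transition state. Does anything interrupt the change between the two ends? Along the path the bonds change in one stage. As for where the saddle point lies on that path, the blind forecast that the transition state would be central does not hold: the saddle point is early.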